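Let us start at the board with what the two drawings hold. Here is one partner, `CC[N+:4](=[CH2:3])[O-:9]`. Its nitrogen N4 carries an ethyl group and the formal positive charge, C3 is a bare methylene end, and O9 carries the formal negative charge. Here is the other partner, `COCC[C:1]#[CH:5]`. Its triple bond runs between C5, which keeps its hydrogen, and C1, which bears a chain of two methylene groups ending in a methoxy group. The ether oxygen of that chain stands apart from C1, with both methylene groups between them.

C3 and O9 each have to find an alkyne carbon, and we have two ways of pairing them. One pairing we write as `CC[N+:4](=[CH2:3])[O-:9].COCC[C:1]#[CH:5]>>CC[N:4]1[CH2:3][C:1](CCOC)=[CH:5][O:9]1`. Here C3-C1 forms and O9-C5 forms, and we call this the path with the substituted carbon at carbon. The other pairing is `CC[N+:4](=[CH2:3])[O-:9].COCC[C:1]#[CH:5]>>CC[N:4]1[CH2:3][CH:5]=[C:1](CCOC)[O:9]1`. There C3-C5 forms and O9-C1 forms, and we call this the path with the substituted carbon at oxygen. Each product has a ring of five atoms: N4, C3, the two alkyne carbons and O9. In each, C3-N4 drops to a single bond and C1-C5 drops from a triple to a double bond. The chain ends up on the ring carbon bonded to C3 in one product and on the ring carbon bonded to O9 in the other.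

What might the structures alone tell us? The forecaster reasoned that the filled orbital of the nitrone would have its largest coefficient on oxygen. It reasoned that the empty orbital of the alkyne would have its largest coefficient on C5. The forecaster thought that orbital matching would therefore pair O9 with C5. It mistakenly expected that this pairing would bring the chain close to the ethyl group on N4, though the chain ends up the same number of bonds from that group in either pairing. On that mistaken premise, the forecaster argued that the other pairing would keep the chain away from the ethyl group and set it next to the small oxygen end. The forecaster expected that the substituted carbon at oxygen path would have the lower barrier, and it guessed a size for the gap.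

Now we come to energies, and here the level is ωB97M-V/def2-TZVP//B3LYP-D3(BJ)/def2-SVP in the gas phase, energies are told in electronic energy and a barrier is measured from the separated molecules, save where something else is named. As to the pairing, the blind forecast that the substituted carbon at oxygen path would have the lower barrier holds: the barrier in electronic energy above the separated molecules at ωB97M-V/def2-TZVP//B3LYP-D3(BJ)/def2-SVP in the gas phase on the substituted carbon at carbon path, 15.9 kcal/mol, is higher than that on the substituted carbon at oxygen path, 14.0 kcal/mol. The blind forecast of 2.5 kcal/mol for the gap by which the substituted carbon at oxygen path would lie below the other, both barriers taken in electronic energy above the separated molecules at ωB97M-V/def2-TZVP//B3LYP-D3(BJ)/def2-SVP in the gas phase, came out 0.6 kcal/mol too large, which counts as a hit.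

Next we walk each path to its saddle point, where the reacting atoms form a ring of five atoms. The optimised structure on one path has C3-C1 at 2.18 Å and O9-C5 at 2.10 Å at the transition state of the substituted carbon at carbon path. The optimised structure on the other path has C3-C5 at 2.16 Å and O9-C1 at 2.21 Å at the transition state of the substituted carbon at oxygen path. One convention before we go on: by bond order is meant the Wiberg bond order in the IAO basis, by charge the IAO charge, at B3LYP-D3(BJ)/def2-SVP. Along the reaction coordinate, the transition state is early in both paths.

Now we put the two barriers side by side: the barrier in electronic energy above the separated molecules at ωB97M-V/def2-TZVP//B3LYP-D3(BJ)/def2-SVP in the gas phase of the substituted carbon at carbon path lies 1.9 kcal/mol above that of the substituted carbon at oxygen path. On these numbers, the substituted carbon at oxygen path is favoured over the substituted carbon at carbon path, of the paths computed.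

We turn to the products on our two drawings. The reaction energy in electronic energy between the separate, relaxed molecules of the two sides at ωB97M-V/def2-TZVP//B3LYP-D3(BJ)/def2-SVP in the gas phase on the substituted carbon at oxygen path, -50.9 kcal/mol, is lower than that on the substituted carbon at carbon path, -48.1 kcal/mol.

Back at the saddle points, we ask what the atoms of the forming ring carry. We begin at the oxygen end: the charge on O9 at the transition state of the substituted carbon at carbon path, -0.43 e, is more positive than that at the transition state of the substituted carbon at oxygen path, -0.47 e. At the methylene end, the charge on C3 at the transition state of the substituted carbon at oxygen path, -0.18 e, and that at the transition state of the substituted carbon at carbon path, -0.19 e, are about the same.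

Finally we set one further pair of barriers side by side: the barrier in electronic energy above the separated molecules at B3LYP-D3(BJ)/def2-SVP in the gas phase on the substituted carbon at oxygen path, 8.9 kcal/mol, and that on the substituted carbon at carbon path, 9.4 kcal/mol, are about the same.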